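Here is the step I am stuck on, `Fc1cccc([C:5]2=[C:6](F)[C:8](=[O:3])[C:4](=[O:7])[O:1]2)c1>>[O+:7]#[C-:4].Fc1cccc([C:5](=[O:1])[C:6](F)=[C:8]=[O:3])c1`: which bonds go, and how high is the climb?

Start with what the drawing gives you. The reactant holds a five-membered ring with one oxygen in it. C4 carries the carbonyl oxygen O7 and sits between the ring oxygen O1 and the carbon C8. C8 carries its own carbonyl oxygen, O3. Next to C8 stands C6, which bears a fluorine, and C6 shares the ring's double bond with C5. C5 is joined to O1 and bears an aryl ring with a fluorine of its own.

As drawn, from left to right, this step is a loss of carbon monoxide from a furan-2,3-dione to an alpha-oxoketene.

Two bonds are drawn to break, O1-C4 and C4-C8, and both end on C4, which leaves with O7. In the remaining fragment O1-C5 rises to a double bond, C6-C5 drops to a single bond, and C8-C6 rises to a double bond; in the departing carbon monoxide C4-O7 rises to a triple bond.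

Now try reasoning from the structures, as the forecaster did. The forecaster reasoned that the bond joining two adjacent carbonyl carbons would be weak. It expected C4-C8 to stretch first and O1-C4 to release later. Two stages should then appear along the path: carbon-carbon cleavage and then loss of the oxygen tether. The forecaster judged that the transition state would be central with both bonds stretched and the fragment not yet free. It also guessed a height for the barrier.

Now we can walk along the path. Unless something else is named, an energy here is an electronic energy at B3LYP-D3(BJ)/def2-SVP in the gas phase and a barrier is counted from the minimum at the reactant end of the path. The charges are IAO charges and the bond orders are of Wiberg's kind, in the IAO basis.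

Keep your eye on the two bonds to C4, O1-C4 and C4-C8: 50% of the way along the stretch of the path in which the bonds change, the electronic energy at B3LYP-D3(BJ)/def2-SVP in the gas phase lies 35.2 kcal/mol above the minimum at the reactant end of the path; O1-C4 measures 2.14 Å (bond order 0.21), C4-C8 measures 2.09 Å (0.36).

Do O1-C4 and C4-C8 change together, or one after the other?

The blind forecast that C4-C8 would change before O1-C4 along the path does not hold: along the path C4-C8 lags behind O1-C4. Concerning the shape of the path, the forecast that the path would run in two stages does not hold: along the path the bonds change in one stage.

Where does the transition state lie?

The transition state is reached at 62% of the stretch of the path in which the bonds change. The blind forecast that the transition state would be central does not hold: at the transition state the two breaking bonds stand, on average, at 79% of their change in bond order; under 40% counts as early and over 60% as late, so it is late; the per cent of the stretch measures something else, the place on the way.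

Look again at O1-C4 and C4-C8: 76% of the way along the stretch of the path in which the bonds change, the electronic energy at B3LYP-D3(BJ)/def2-SVP in the gas phase lies 35.3 kcal/mol above the minimum at the reactant end of the path; O1-C4 measures 2.35 Å (bond order 0.11), C4-C8 measures 2.43 Å (0.14).

The point at 76% of that stretch is not the path's end: its energy stands 7.4 kcal/mol above the minimum at the product end of the path. The step comes with a 27.9 kcal/mol reaction energy at B3LYP-D3(BJ)/def2-SVP in the gas phase, in electronic energy, between the minima at the two ends of the path.

How high is the climb?

The calculation finds a barrier of 33.2 kcal/mol at ωB97M-V/def2-TZVP//B3LYP-D3(BJ)/def2-SVP in the gas phase, in electronic energy, above the minimum at the reactant end of the path. Beside it stands a barrier of 35.7 kcal/mol at B3LYP-D3(BJ)/def2-SVP in the gas phase, in electronic energy, above the minimum at the reactant end of the path. The blind forecast of 31.0 kcal/mol for the barrier in electronic energy above the minimum at the reactant end of the path at B3LYP-D3(BJ)/def2-SVP in the gas phase was 4.7 kcal/mol too low.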